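Start with what hangs on the reacting atoms. In `CC(=O)[N-:5][N+:7](C)=[CH2:9]`, an acetyl group sits on N5, which carries the formal negative charge, and a methyl group sits on N7, which carries the formal positive charge; N7 is double-bonded to C9, a methylene carbon with two hydrogens. In `C1CC1[CH:6]=[CH2:8]`, a cyclopropyl group and one hydrogen sit on C6, and C8 is the methylene end of the double bond. The product is drawn as `CC(=O)[N:5]1[N:7](C)[CH2:9][C@@H:6](C2CC2)[CH2:8]1`.

As drawn, from left to right, this step is a 1,3-dipolar cycloaddition of an azomethine imine to an alkene.

Two bonds form. C9-C6 joins the methylene carbon of the dipole to the alkene carbon that carries the cyclopropyl group. N5-C8 joins the acetyl-bearing nitrogen to the methylene end of the alkene. C9-N7 drops to a single bond, and so does C6-C8. The product has a new five-membered ring of N5, N7, C9, C6 and C8, with no formal charge on either nitrogen, and C6 is now a stereocentre.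

Measured from the separated molecules, the two barriers share one level, B3LYP-D3(BJ)/def2-SVP in the gas phase, which also gave geometries and harmonic frequencies; in this class two molecules meet at the saddle point. A barrier with zero-point energy is the electronic barrier plus the change in the energy that vibrations retain at absolute zero. This step's barrier goes from 8.0 kcal/mol in electronic energy to 9.3 kcal/mol with zero-point energy: by +1.3 kcal/mol. The class is counted over 101 steps: their median correction is +1.5 kcal/mol, and four in five of them fall between +1.2 kcal/mol and +1.7 kcal/mol; the step told here lies inside that range. Adding 1.5 kcal/mol to the electronic barrier of each of these steps gave the one with zero-point energy to within 0.3 kcal/mol in at least four cases in five: the margin to keep. Here: 9.5 kcal/mol by the sum, 9.3 kcal/mol by the calculation: 0.2 kcal/mol apart, inside the margin. The path computed for this step runs through the endo saddle point.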